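Two bonds have to be made in `C[C:2]#[N+:8][O-:1].C/[CH:7]=[N:4]/c1ccccc1>>C[C:2]1=[N:8][O:1][C@H:7](C)[N:4]1c1ccccc1`: C2-N4 and O1-C7. Nothing is drawn as broken outright. C2-N8 is drawn triple in the reactant and double in the product, and N4-C7 drops to a single bond. C2 joins N4 and O1 joins C7, so a ring of five atoms closes, made of C2, N8, O1, C7 and N4. The step drawn here, read from left to right, is a 1,3-dipolar cycloaddition of a nitrile oxide to an imine.

One saddle point lies between the separated molecules and that ring, and a careful reader wants to know several things about it. How high is it, and in which kind of energy is the height counted? Does the height hold once the vibrations enter? What does a free energy add, and how much hangs on the treatment of low modes and on the standard state?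

Before any height can mean anything, the terms have to be fixed: the level is ωB97M-V/def2-TZVP//B3LYP-D3(BJ)/def2-SVP in the gas phase and the energies are given in electronic energy, unless something else is named; a barrier is counted from the separated molecules. On that footing the saddle point stands at a barrier of 8.8 kcal/mol in electronic energy above the separated molecules at ωB97M-V/def2-TZVP//B3LYP-D3(BJ)/def2-SVP in the gas phase.

Bare electronic energy leaves the zero-point motion out. What does that term do? With it, the calculation arrives at a barrier of 9.9 kcal/mol in electronic energy with zero-point energy above the separated molecules at ωB97M-V/def2-TZVP//B3LYP-D3(BJ)/def2-SVP in the gas phase. And the enthalpy? The same saddle point comes out at a barrier of 9.2 kcal/mol in enthalpy above the separated molecules at ωB97M-V/def2-TZVP//B3LYP-D3(BJ)/def2-SVP in the gas phase.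

The free energy of activation is the difference in Gibbs free energy between the saddle point and the separated reactants in their standard state. What does this kind of energy make of the saddle point? The calculation yields a barrier of 21.9 kcal/mol in free energy (harmonic, 1 atm) above the separated molecules at ωB97M-V/def2-TZVP//B3LYP-D3(BJ)/def2-SVP in the gas phase. How large is the step away from the bare energy? Going from electronic energy to free energy (harmonic, 1 atm) at B3LYP-D3(BJ)/def2-SVP in the gas phase raises the barrier, counted from the separated molecules, by 13.1 kcal/mol.

The harmonic treatment is a choice, and the low modes need their own check. Treated after Grimme, they give a barrier of 22.4 kcal/mol in free energy (low modes after Grimme, 1 atm) above the separated molecules at ωB97M-V/def2-TZVP//B3LYP-D3(BJ)/def2-SVP in the gas phase.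

The standard state is a choice as well. How does the height read at the other reference? The harmonic route there gives a barrier of 20.0 kcal/mol in free energy (harmonic, 1 M) above the separated molecules at ωB97M-V/def2-TZVP//B3LYP-D3(BJ)/def2-SVP in the gas phase. The route with the Grimme treatment gives a barrier of 20.5 kcal/mol in free energy (low modes after Grimme, 1 M) above the separated molecules at ωB97M-V/def2-TZVP//B3LYP-D3(BJ)/def2-SVP in the gas phase.

Where does the step lead, once past the saddle point? The path shows a -28.8 kcal/mol reaction energy in electronic energy between the minima at the two ends of the path at B3LYP-D3(BJ)/def2-SVP in the gas phase. The step ends with a -36.4 kcal/mol reaction energy in electronic energy between the minima at the two ends of the path at ωB97M-V/def2-TZVP//B3LYP-D3(BJ)/def2-SVP in the gas phase.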